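Let us put the bonds on the board for `Brc1ccc[c:9]c1N(C(N[C@H]1CN(CC1)c1cc(ccc1)C)=O)C[CH:8]=[CH2:7]>>c1(C)cc(ccc1)N1CC[C@@H](NC(=O)N2C[CH:8][CH2:7][c:9]3c2c(Br)ccc3)C1`: C7-C9 forms, and no bond breaks as drawn. C7-C8 becomes single. What happens here is an attack of an aryl radical on an allyl group that closes a six-membered ring.

Now we look at what surrounds the reacting atoms. C9 is the radical carbon of the aryl ring; the ring carbon next to it bears the nitrogen of the urea, and the bromine stands on the other side of that carbon. C7 is the terminal methylene of the allyl group, and C8 is its inner alkene carbon. The product has a new six-membered ring, and its radical centre is C8.

So we have some questions to put. How far apart are C7 and C9 in the transition structure? How much has the alkene bond stretched there? How large is the barrier, and where does the step finish?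

We begin with the alkene bond, with C7-C8 measuring 1.32 Å at the start of the path. The calculation places the new bond with C7-C9 at 2.31 Å at the transition state, next to C7-C8 at 1.35 Å at the saddle. The product structure then has C7-C9 measuring 1.51 Å at the product end and C7-C8 at 1.49 Å at the path's end.

Now we can turn to the energies. Behind energies and geometries stands OrbMol v2, which is a neural network potential. For our purposes here, barriers start from the starting minimum, in gas-phase free energy (298 K and 1 atm, low modes after Grimme). The ring closure comes with a barrier of 5.7 kcal/mol. For the step as a whole, we write down a -36.6 kcal/mol reaction energy, between the path's two minima. The barrier rests on a single starting conformer. The potential imitates ωB97M-V in def2-TZVPD.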